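`C[Si](C)(C)O[C@@H:3]1[CH:1]=[CH:7][C:6]1=O>>C[Si](C)(C)O/[CH:3]=[CH:1]\[CH:7]=[C:6]=O`

`C[Si](C)(C)[C@@H:3]1[CH:1]=[CH:7][C:6]1=O>>C[Si](C)(C)/[CH:3]=[CH:1]\[CH:7]=[C:6]=O`

Taken from left to right as drawn, the one reaction is an electrocyclic ring opening of a cyclobutenone to a vinylketene and so is the other.

Both reactions share one skeleton of four carbon atoms, C3, C1, C7 and C6, and one set of bond changes. On the left-hand side of each stands a four-membered ring of these carbon atoms: C6 carries the carbonyl oxygen, C1 and C7 are joined by a double bond, and C3 closes the ring between C1 and C6. On the right-hand side of each stands an open chain in the order C3, C1, C7, C6, with the oxygen on C6 at one end. C6-C3 is lost, and the ring with it. C1-C3 rises to a double bond. C6-C7 rises to a double bond, and C6 then has two double bonds, one to C7 and one to oxygen. C7-C1 drops to a single bond. The one group that is changed stands on C3, an atom whose bonds change, on both sides of both reactions. In the trimethylsiloxy member it is bonded to C3 through its oxygen; in the trimethylsilyl member it is bonded to C3 through its silicon. On the left-hand side C3 is a ring atom; on the right-hand side it is the end of the chain remote from C6.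

The structures of reactants and products were optimised once, in the gas phase, and both media use them; lower means more negative or less positive, and a lower member is named only where the two differ by more than 1.0 kcal/mol; the level B3LYP-D3(BJ)/def2-SVP and electronic energy are common to the four reaction energies; right-hand side less left-hand side, taken between the reactant and the product, each at its lowest located minimum: that is either member's reaction energy. In the gas phase, -10.7 kcal/mol is computed as the reaction energy of the trimethylsiloxy member, -4.9 kcal/mol as that of the trimethylsilyl member: a difference of 5.8 kcal/mol, and the trimethylsiloxy member lies lower. In a conductor-like polarizable continuum model of toluene the reaction energy of the trimethylsiloxy member is -10.1 kcal/mol and that of the trimethylsilyl member -4.1 kcal/mol: the trimethylsiloxy member is lower in reaction energy by 6.0 kcal/mol. The difference, the trimethylsilyl member's reaction energy less the trimethylsiloxy member's, is what a formal exchange would cost or give: the trimethylsilyl member's reaction forwards together with the trimethylsiloxy member's backwards. Putting the conductor-like model of toluene in place of the gas phase shifts the trimethylsiloxy member's reaction energy by +0.6 kcal/mol and the trimethylsilyl member's by +0.8 kcal/mol; with its sign, the difference is +5.8 kcal/mol before and +6.0 kcal/mol after the change, 0.2 kcal/mol apart. The count for this class covers 275 pairs built from 256 reactions: one reaction energy shifts by 1.0 kcal/mol and a pair's difference by 0.3 kcal/mol (median sizes); in eight pairs out of ten the difference changes by 0.5 kcal/mol at most; of 198 pairs with a lower member in the gas phase, that member is still the lower in the conductor-like model of toluene in 188, the other one in none, and the call is too close in 10; this pair is part of that count. For a pair of the class that was not counted, estimate the difference in the conductor-like model of toluene by the one in the gas phase; eight times out of ten the two lie within 0.5 kcal/mol; the ranking is kept in 188 of 198 ranked pairs; for a single reaction energy the median shift is 1.0 kcal/mol, two times the difference's 0.3 kcal/mol or more; whether the continuum model is right in itself, these counts do not say. This pair: a change of 0.2 kcal/mol in the difference, within the 0.5 kcal/mol that covers eight pairs in ten; the trimethylsiloxy member stays the lower member, in the gas phase and in the conductor-like model of toluene.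

How often such an estimate holds was counted on some computed cases of the class; for further cases it may hold less often.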